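On both sides of this step, the spiro-joined cyclopentane and piperidine rings, the sulfonyl group and the chloro-methoxy aryl ring keep every bond. The molecule is `c1(S(=[O:9])(=O)[C@@:5]2(CC3(CCNCC3)CC2)[C:7](=[O:8])[NH:2][c:1]2[cH:6]cccc2[NH2:3])ccc(OC)c(Cl)c1`. No bond forms or breaks: this is a turn about the carbon-nitrogen bond of an N-aryl amide. The moving part is C7-N2, joining the carbonyl carbon C7 to the amide nitrogen N2, which carries H2 and the aryl carbon C1; C7 hangs on the ring carbon C5, which also bears the sulfonyl group with O9. A neural network potential named OrbMol v2 supplied energies and coordinates.

A forecaster, given a note on the starting form, the drawing and the kind of step but no number, read C7-N2 as a secondary anilide link, its partial double-bond character only a little weakened by the ring. H2 was placed within reach of a sulfonyl oxygen such as O9, with the ortho amino group donating weakly to O8. Turning the bond, the reasoning ran, broke the amide conjugation and probably the H2 contact, and pyramidalised the nitrogen. The aryl group's competition for the lone pair and the crowded start pulled the barrier a little below that of a simple alkyl amide, while the lost contact and a growing ring clash pushed it back up. The end was pictured clearly uphill, with the ortho-substituted ring pressed against the quaternary carbon. The axis was taken to stretch at the saddle as single-bond character took over.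

The scale is gas-phase electronic energy, from the starting form, where nothing else is named. The step requires a climb of 19.7 kcal/mol in electronic energy to the saddle point and carries a free energy barrier of 19.1 kcal/mol at 298 K and one atmosphere (Grimme's treatment of low modes). The path started from one initial conformer. The step ends 8.6 kcal/mol above its start in electronic energy. In free energy at 298 K the end lies at 8.1 kcal/mol against the start.

C1 and H2 trade places: C1 is on the side of O8 at the start, H2 at the end. The torsion angle O8-C7-N2-H2 moves from about 165° through 102° in the transition structure to about 5°. At the saddle point the torsion O8-C7-N2-C1 comes to -130°; it is about 10° at the start and about -175° at the end. At the transition state both groups on N2 lean away from O8, one on each face of the carbonyl plane. Only one of the two ways over the top was followed. At the saddle point C7-N2 reads 1.44 Å; it is 1.35 Å at the start and 1.37 Å at the end. At the saddle point the sum of the three bond angles at N2 comes to about 340°; it is 357° at the start and 360° at the end. C7-O8 reads 1.20 Å in the transition structure, against 1.22 Å at the start and 1.22 Å at the end. C7-C5 keeps the value 1.54 Å from start to end.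

Two contacts change along the way. The contact H2···O9 measures 2.2 Å at the saddle, against 2.1 Å at the start and 3.9 Å at the end. H3···O8 passes from 2.0 Å at the start to 2.6 Å in the transition structure and to 3.5 Å at the end. The group joined through N2-C1 turns as well. The twist about N2-C1 (zero when flat) goes from about 50° at the start to about 65° at the saddle point and to about 90° at the end. OrbMol v2 approximates ωB97M-V with def2-TZVPD.

The forecast can now be read against these values. For the barrier in electronic energy the guess came to 18.0 kcal/mol, 1.7 kcal/mol too low. The forecast of 7.0 kcal/mol for the end minus the start in electronic energy proved 1.6 kcal/mol too low. For the axis at the transition state the guess, 1.44 Å, equals what was computed.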